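I start with what the forecaster could see. It had the drawn structures, the list of bonds that change, and the question. It had no energy, no distance and no bond order from any calculation. I want to walk the same road before I look at anything computed.

The structures come first. Partner A is `[CH2:6]=[CH:5]/[CH:4]=[CH:2]/Cl`, which bears C2, C4, C5 and C6, and partner B is `C/[CH:1]=[CH:3]/C#N`, which bears C1 and C3. The chlorine sits on C2, at one end of the four-carbon chain. C6 is the plain methylene end. On the other molecule, C3 bears the cyano group and C1 bears the methyl group. Two new bonds appear in the product. C6-C1 forms. C2-C3 forms. The product is a six-membered ring, and C5-C4 rises to a double bond inside it. C6-C5 drops to a single bond. C4-C2 drops to a single bond. C1-C3 drops to a single bond. The whole reaction reads `Cl/[CH:2]=[CH:4]/[CH:5]=[CH2:6].C/[CH:1]=[CH:3]/C#N>>C[C@@H:1]1[CH2:6][CH:5]=[CH:4][C@H:2](Cl)[C@H:3]1C#N`, and the path in question is the exo one.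

Now the forecast, retold briefly. The forecaster reasoned that the cyano group would polarize its partner and that the chlorine would act as a weak donor. It mistakenly thought that the bond between the two substituted ends would normally close sooner than the other one; in fact the cyano group makes C1 the electrophilic carbon, so C2-C3 would normally lag. The forecaster argued that this same bond would also be the more encumbered of the two, because both of its carbons carry a substituent. From its mistaken premise on timing, it expected the two effects to cancel roughly, so that C2-C3 should end up somewhat shorter than C6-C1. For the barrier, the forecaster reasoned that the cyano group should help. It thought that the methyl group, the chlorine and the need to bend the four-carbon chain into shape would each add cost. A middling value was what it expected. The forecaster judged that the forming bonds would still be long at the top of the path, so it expected an early transition state.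

Now I go through the computed answers, one question at a time. I begin with geometry at the saddle point, where the reacting atoms form a ring of six. I take the methylene end to begin with. The optimised structure has a C6-C1 distance of 2.09 Å at the transition state. The forecast of 2.27 Å for C6-C1 came out 0.18 Å too long. Then I turn to the substituted end. There I find a C2-C3 distance of 2.42 Å. On that distance, the forecast of 2.20 Å for C2-C3 came out 0.22 Å too short.

Next I ask how far each new bond has come. I need a convention for that: by bond order is meant the Wiberg bond order in the IAO basis, by charge the IAO charge, at B3LYP-D3(BJ)/def2-SVP. With it in place, C6-C1 has made 45% of its change in bond order at the transition state. For the other bond, C2-C3 has made 28% of its change in bond order. I also want one figure for the pair, and on average the two forming bonds stand at 37% of their change in bond order. That brings me to where the saddle point lies along the path. The blind forecast that the transition state would be early holds: the transition state is early.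

I check the electron flow quickly. In the calculation, partner A has given up 0.08 e of charge at the transition state.

The height is the remaining question. I fix the bookkeeping once: barriers are counted from the separated molecules; unless something else is named they are given in electronic energy, in the gas phase, at ωB97M-V/def2-TZVP//B3LYP-D3(BJ)/def2-SVP. I look at the geometry level before anything else, split into its parts: the 20.0 kcal/mol of electronic energy to distort partner A, the 12.4 kcal/mol of electronic energy to distort partner B and the electronic interaction energy of -18.3 kcal/mol between them add up to the barrier of 14.1 kcal/mol in electronic energy above the separated molecules at B3LYP-D3(BJ)/def2-SVP in the gas phase. Then I move to the reference level. The climb comes out as a barrier in electronic energy above the separated molecules at ωB97M-V/def2-TZVP//B3LYP-D3(BJ)/def2-SVP in the gas phase that comes to 20.6 kcal/mol. As for the height, the blind forecast of 20.5 kcal/mol for the barrier in electronic energy above the separated molecules at ωB97M-V/def2-TZVP//B3LYP-D3(BJ)/def2-SVP in the gas phase came out 0.1 kcal/mol too low, which counts as a hit.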